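`Brc1ccc([C:6]([CH:7]=[C:1]=[O:10])=[O:5])cc1.CO[C:9]#[CH:2]`

One group is swapped between these two reactions: the group on C6. In `O=C=CC(=O)c1ccc(Br)cc1` it is 4-bromophenyl, in `O=C=CC(=O)c1c(F)c(F)c(F)c(F)c1F` it is pentafluorophenyl, and nothing else differs, down to the other molecule, `C#COC`. For the 4-bromophenyl member the whole change runs as `Brc1ccc([C:6]([CH:7]=[C:1]=[O:10])=[O:5])cc1.CO[C:9]#[CH:2]>>CO[c:9]1[o:5][c:6](-c2ccc(Br)cc2)[cH:7][c:1](=[O:10])[cH:2]1`.

I read this the way I read any scheme. The product `CO[c:9]1[cH:2][c:1](=[O:10])[cH:7][c:6](-c2ccc(Br)cc2)[o:5]1` has a six-membered ring with one oxygen in it. Two new bonds, O5-C9 and C1-C2, close that ring. C6 makes no new bond of its own, and the swapped group hangs on it. The bonds around C6 do change: O5-C6 drops to a single bond and C6-C7 rises to a double bond, while further off C1-C7 drops to a single bond and C2-C9 drops from a triple to a double bond. O5, one end of a new bond, is joined directly to C6. C1, one end of the other new bond, is reached from C6 through C7.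

That leaves some plain questions. Does swapping the group touch the barrier at all? Does it show up at O5-C9, right next to the group, or at C1-C2, further off? And does it change where the step ends?

The energies come from this convention: barriers are counted from the separated molecules; unless something else is named they are given in electronic energy, in the gas phase, at ωB97M-V/def2-TZVP//B3LYP-D3(BJ)/def2-SVP. With the two groups in place, from the pentafluorophenyl member to the 4-bromophenyl member the barrier in electronic energy above the separated molecules at ωB97M-V/def2-TZVP//B3LYP-D3(BJ)/def2-SVP in the gas phase goes up by 1.7 kcal/mol, from 7.7 kcal/mol to 9.4 kcal/mol.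

Now the two transition states, one new bond at a time. For the bonds, bond orders are Wiberg bond orders in the IAO basis, at B3LYP-D3(BJ)/def2-SVP. Start at O5, the atom beside the group, and ask how long O5-C9 still is. The optimised structures have O5-C9 at 2.66 Å and C1-C2 at 2.11 Å at the transition state of the 4-bromophenyl member, and then O5-C9 at 2.68 Å and C1-C2 at 2.15 Å at the transition state of the pentafluorophenyl member. The two members are about the same in the O5-C9 distance, the mean share of their change in bond order that the two forming bonds have made and the synchronicity, all at the transition state.

What about the other new bond, out at C1? Here the two structures part: C1-C2 at the transition state of the 4-bromophenyl member, 2.11 Å, is shorter than that bond at the transition state of the pentafluorophenyl member, 2.15 Å.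

Which of the two new bonds has come further within each structure? C1-C2 is further along than O5-C9 at the transition state of the 4-bromophenyl member, and C1-C2 is further along than O5-C9 at the transition state of the pentafluorophenyl member. And how far along the path do these structures stand? In the calculation, the transition state is early in both members.

Where does the step end, once the ring is closed? Here the two products can be set side by side: the reaction energy in electronic energy between the separate, relaxed molecules of the two sides at ωB97M-V/def2-TZVP//B3LYP-D3(BJ)/def2-SVP in the gas phase for the pentafluorophenyl member, -71.3 kcal/mol, and that for the 4-bromophenyl member, -70.7 kcal/mol, are about the same.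

The barrier can also be read a second way: the barrier in electronic energy above the separated molecules at B3LYP-D3(BJ)/def2-SVP in the gas phase for the 4-bromophenyl member, 2.6 kcal/mol, is higher than that for the pentafluorophenyl member, 1.2 kcal/mol.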